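The reaction as drawn is `CC[C:6]#[N+:5][CH2-:7].COC(=O)O[CH:2]=[CH2:8]>>CC[C:6]1=[N:5][CH2:7][C@@H:2](OC(=O)OC)[CH2:8]1`. The step drawn here, read from left to right, is a 1,3-dipolar cycloaddition of a nitrile ylide to an alkene. In the ylide `[CH2-:7][N+:5]#[C:6]CC`, an ethyl group sits on C6, which is joined by a triple bond to N5. N5 carries the formal positive charge and is also bonded to C7, a methylene end with the formal negative charge. The alkene `[CH2:8]=[CH:2]OC(=O)OC` is methyl vinyl carbonate. Its C2 bears one hydrogen and an oxygen, and that oxygen leads to a carbonyl carbon with a methoxy group on it. The other alkene end, C8, is a methylene end with no substituent. Two bonds form: C6-C8 and C7-C2. C8-C2 drops to a single bond. New in the product `CC[C:6]1=[N:5][CH2:7][C@@H:2](OC(=O)OC)[CH2:8]1` is a neutral five-membered ring with a carbon-nitrogen double bond in place of the triple bond. C2 is now a stereocentre in that ring, bearing the carbonate oxygen and one hydrogen.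

Both barriers count from the separated molecules, at B3LYP-D3(BJ)/def2-SVP in the gas phase, with geometries and harmonic frequencies of that level; in this class two molecules meet at the saddle point. The energy that vibrations keep at absolute zero, the zero-point energy, differs between starting point and saddle point: that difference is added to the electronic barrier. +1.1 kcal/mol: that is the correction of this step, whose barrier is 2.9 kcal/mol in electronic energy and 4.0 kcal/mol with zero-point energy. 250 of this class's steps give a median correction of +1.2 kcal/mol; their middle four fifths span +0.9 kcal/mol to +1.6 kcal/mol; the step told here lies inside that range. An estimate for a further step of the class: its electronic barrier and 1.2 kcal/mol on top, give or take 0.4 kcal/mol; at least four counted steps in five bear that out. For this step the sum is 4.1 kcal/mol, the computed barrier 4.0 kcal/mol: a gap of 0.1 kcal/mol, inside the margin.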